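You have two neighbouring carbons to watch today, so start with the drawing: `Cl[C:3][CH2:7]c1cccnc1`. What sits on C3? A chlorine atom and C7, and nothing else: as drawn, this carbon has two bonds and carries no hydrogen. What sits on C7? Two hydrogens, one of them named H7, together with C3 and a pyridine ring. That ring has six atoms, one of them nitrogen, and one ring carbon separates the nitrogen from the point of attachment.

Now count the hydrogens. C7 starts with two and C3 with none, while in an alkene product each of these carbons carries one. What must change, then? H7-C7 breaks, H7-C3 forms, and C7-C3 rises to a double bond. You can see all of this in one reaction as drawn: `Cl[C:3][CH2:7]c1cccnc1>>Cl/[CH:3]=[CH:7]/c1cccnc1`. Here is its rival, from the very same starting structure: `c1cncc([CH2:7][C:3][Cl:6])c1>>c1cncc(/[CH:7]=[CH:3]\[Cl:6])c1`.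

Where is the fork? The drawn bond changes are the same on both paths, and the difference lies in the name of the product. On the E-alkene path, chlorine and the ring stand on opposite sides of the new double bond. On the Z-alkene path, they stand on the same side. That leaves you with three open questions. How far have the bonds changed at each transition state? How high is each barrier? And how do the two reaction energies compare?

You need two conventions to answer these. For the energies, unless something else is named, an energy here is an electronic energy at ωB97M-V/def2-TZVP on geometries from B3LYP-D3(BJ)/def2-SVP in the gas phase, and a barrier is counted from the reactant at its lowest located minimum. For the bonds, bond orders are Wiberg bond orders in the IAO basis, at B3LYP-D3(BJ)/def2-SVP.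

Take each path in turn, from the shared reactant `Cl[C]Cc1cccnc1` to its saddle point. Where on the way does the saddle point stand? The transition state is central in both paths.

And how high are the two barriers, both counted from that one reactant? In the calculation, from the Z-alkene path to the E-alkene path the barrier in electronic energy above the reactant at its lowest located minimum at ωB97M-V/def2-TZVP//B3LYP-D3(BJ)/def2-SVP in the gas phase goes down by 2.9 kcal/mol, from 10.9 kcal/mol to 8.0 kcal/mol. Between the two paths, then, what is the verdict? The E-alkene path is favoured over the Z-alkene path, of the paths computed.

What sets the two transition states apart? Look at the hydrogen in transit, between its old carbon and its new one, and compare the paths bond by bond. The two paths are about the same in the mean share of their change in bond order that the two forming and breaking bonds have made, the share of its change in bond order that H7-C3 has made, the share of its change in bond order that H7-C7 has made and the synchronicity, all at the transition state.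

Now move on to the two products, `Cl/C=C/c1cccnc1` and `Cl/C=C\c1cccnc1`, each taken as a separate, relaxed molecule. How do their reaction energies compare? The reaction energy in electronic energy between the separate, relaxed molecules of the two sides at ωB97M-V/def2-TZVP//B3LYP-D3(BJ)/def2-SVP in the gas phase on the Z-alkene path, -59.7 kcal/mol, and that on the E-alkene path, -60.1 kcal/mol, are about the same.

You have a second pair of barriers to set beside the first pair, and you can judge the two gaps for yourself. Here, the barrier in electronic energy above the reactant at its lowest located minimum at B3LYP-D3(BJ)/def2-SVP in the gas phase on the E-alkene path, 8.6 kcal/mol, is lower than that on the Z-alkene path, 10.5 kcal/mol.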